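`[CH:8]#[N+:4][O-:6].C[C:3](c1ncco1)=[S:5]>>C[C@@:3]1(c2ncco2)[O:6][N:4]=[CH:8][S:5]1`

`Br[C:8]#[N+:4][O-:6].C[C:3](c1ncco1)=[S:5]>>C[C@:3]1(c2ncco2)[O:6][N:4]=[C:8](Br)[S:5]1`

Taken from left to right as drawn, each of the two reactions is a 1,3-dipolar cycloaddition of a nitrile oxide to a thiocarbonyl group.

Both members start from one and the same thiocarbonyl compound, with C3 double-bonded to S5 and carrying a methyl group and an oxazole ring. Beside it on the left-hand side stands the nitrile oxide, a three-atom chain of C8, N4 and O6, with a triple bond C8-N4, a formal positive charge on N4 and a formal negative charge on O6. The right-hand side of the hydrogen member and of the bromo member is one molecule, a five-membered ring that runs C3, O6, N4, C8, S5 and back to C3. The new bonds there are C8-S5 and O6-C3. S5-C3 drops to a single bond, and C8-N4 stands as a double bond. The formal charges on N4 and O6 are gone. The one group that is changed is the group on C8: a hydrogen atom in the hydrogen member, a bromine atom in the bromo member. C8 is itself an atom whose bonds change. On the left-hand side the group sits on the carbon end of the nitrile oxide; on the right-hand side it sits on the ring carbon between N4 and S5.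

Both reaction energies are defined alike: the difference between the separate, relaxed molecules of the two sides, with the left-hand side subtracted; what is compared throughout is the electronic reaction energy in the gas phase; at neither level is a structure relaxed again: reactants and products stand as optimised at B3LYP-D3(BJ)/def2-SVP; lower means more negative or less positive, and a lower member is named only where the two differ by more than 1.0 kcal/mol.

The reaction energies at M06-2X/def2-TZVP are -40.3 kcal/mol (the hydrogen member) and -45.7 kcal/mol (the bromo member); the difference comes to 5.4 kcal/mol, and the lower value belongs to the bromo member.

At ωB97M-V/def2-TZVP, -43.5 kcal/mol is computed as the reaction energy of the hydrogen member, -50.1 kcal/mol as that of the bromo member; the bromo member's reaction energy is the lower of the two, by 6.6 kcal/mol.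

Run the bromo member's reaction forwards and the hydrogen member's backwards, on paper: the energy of that exchange is the bromo member's reaction energy less the hydrogen member's.

The step from M06-2X/def2-TZVP to ωB97M-V/def2-TZVP changes the reaction energy of the hydrogen member by -3.2 kcal/mol and that of the bromo member by -4.4 kcal/mol; that takes the difference from -5.4 kcal/mol to -6.6 kcal/mol: a change of 1.2 kcal/mol.

Within the class (83 counted pairs from 59 reactions), by size, reaction energies shift by 3.0 kcal/mol in the median and differences change by 0.9 kcal/mol; eight in ten differences change by no more than 1.2 kcal/mol; for the 56 pairs that can be ranked at M06-2X/def2-TZVP, the ranking at ωB97M-V/def2-TZVP is the same in 53, reversed in none and too close to call in 3; this pair is one of the pairs counted for the class.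

For a pair of the class that was not counted, the difference at M06-2X/def2-TZVP is kept as the estimate at ωB97M-V/def2-TZVP, with 1.2 kcal/mol either way covering eight cases out of ten; in 53 of the 56 ranked pairs the lower member stays the same; a difference changes by 0.9 kcal/mol in the median, a reaction energy on its own shifts by 3.0 kcal/mol: at least twice as much; whether either level is right in itself, these counts do not say.

This pair's own difference changes by 1.2 kcal/mol between the two settings, within the rule's 1.2 kcal/mol; at M06-2X/def2-TZVP as at ωB97M-V/def2-TZVP, the lower reaction energy belongs to the bromo member.

How often such an estimate holds was counted on some computed cases of the class; for further cases it may hold less often.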